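`COC[C@@H:3]([C:5](C)=[O:6])[SiH:1](C)C>>COC/[CH:3]=[C:5](/C)[O:6][SiH:1](C)C`

`C[C:5](=[O:6])[C@H:3](c1ccoc1)[SiH:1](C)C>>C/[C:5]([O:6][SiH:1](C)C)=[CH:3]/c1ccoc1`

Read from left to right, both reactions drawn here are of one class: each is a 1,3-shift of a silyl group from carbon to oxygen.

One group is all that separates the two structures, and it stands on C3: a methoxymethyl group in the methoxymethyl member, a 3-furyl group in the 3-furyl member. The methoxymethyl group is a methylene carbon carrying a methoxy group. The 3-furyl group is a furan ring of five atoms, four carbons and one oxygen, attached through a ring carbon that has no bond to the ring oxygen. The rest of each reactant is the same ketone. C5 carries a methyl group and is doubly bonded to O6. C3, next to that carbonyl carbon, carries one hydrogen and Si1, a silicon bearing two methyl groups and one hydrogen. In both reactions Si1-O6 forms and Si1-C3 breaks, while C3-C5 rises to a double bond and C5-O6 drops to a single bond. The varied group therefore sits directly on a reacting atom, the carbon that gives up silicon. Each product is a silyl enol ether: O6 now holds the silicon, C5 keeps its methyl group, and C3 keeps its hydrogen and the varied group.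

Two barriers that lie 1.0 kcal/mol or less apart count as too close to call; no structure is optimised anew for the other kind of energy: geometries and harmonic frequencies are those of B3LYP-D3(BJ)/def2-SVP; every barrier below is computed at B3LYP-D3(BJ)/def2-SVP in the gas phase; either member's barrier starts from the reactant at its lowest located minimum; zero-point-corrected means that the zero-point energy of the harmonic vibrations is added to the electronic energy.

In electronic energy, the methoxymethyl member has a barrier of 36.7 kcal/mol and the 3-furyl member one of 35.2 kcal/mol; between the two lies a gap of 1.5 kcal/mol, the 3-furyl member being the lower.

The methoxymethyl member comes to a barrier of 36.1 kcal/mol in the zero-point-corrected energy, the 3-furyl member to one of 34.2 kcal/mol; between the two lies a gap of 1.9 kcal/mol, the 3-furyl member being the lower.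

Going from electronic energy to the zero-point-corrected energy, the barrier of the methoxymethyl member moves by -0.6 kcal/mol, that of the 3-furyl member by -1.0 kcal/mol; with its sign, as the 3-furyl member's barrier less the methoxymethyl member's, the gap reads -1.5 kcal/mol and then -1.9 kcal/mol: a move of 0.4 kcal/mol.

Among 196 counted pairs that 185 reactions of the class form, the sizes of the moves have these medians: 0.9 kcal/mol for a barrier, 0.2 kcal/mol for a gap; for eight of ten gaps the move is 0.3 kcal/mol or less; where the gap is called in electronic energy, in 127 pairs, the order holds in the zero-point-corrected energy in 122, turns in none and is too close to call in 5; this pair is one of those counted.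

Should a further pair of this class come up, the estimate of the gap in the zero-point-corrected energy is the gap in electronic energy, to within 0.3 kcal/mol in eight cases of ten; a barrier by itself moves by 0.9 kcal/mol in the median, at least twice as far as a gap (0.2 kcal/mol); how true the harmonic treatment is lies outside these numbers.

This pair's own move of the gap, 0.4 kcal/mol, lies beyond the 0.3 kcal/mol of eight in ten; the order of the two holds, with the 3-furyl member the lower in electronic energy as in the zero-point-corrected energy.

How often such an estimate holds was counted on some computed cases of the class; for further cases it may hold less often.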